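`C/[N:1]=[CH:5]/[CH:4]=[C:2](/c1ccc([N+](=O)[O-])cc1)[CH3:7]`

Two bonds have to change in this step: H7-N1 has to form and H7-C7 has to break. The reaction as drawn is `C/[N:1]=[CH:5]/[CH:4]=[C:2](/c1ccc([N+](=O)[O-])cc1)[CH3:7]>>C[NH:1]/[CH:5]=[CH:4]\[C:2](c1ccc([N+](=O)[O-])cc1)=[CH2:7]`. The step drawn here, read from left to right, is a [1,5] sigmatropic shift of hydrogen from a methyl group, cis to the imine carbon and facing the lone pair of nitrogen, to the nitrogen of a 1-azadiene, giving a dienamine.

In the reactant, `C/[N:1]=[CH:5]/[CH:4]=[C:2](\[CH3:7])c1ccc([N+](=O)[O-])cc1`, H7 is one of the three hydrogens of the methyl group at C7, and C7 stands on C2. C2 also bears a benzene ring with a nitro group, and it is joined to C4 by a double bond. C4 is bonded to C5 by a single bond, C5 is joined to N1 by a double bond, and N1 carries a second methyl group. N1 and C7 are linked through C5, C4 and C2. In the product, `[CH2:7]=[C:2](/[CH:4]=[CH:5]\[NH:1]C)c1ccc([N+](=O)[O-])cc1`, the former H7 sits on N1 and C7 is a methylene end. The benzene ring, the nitro group and the methyl group on N1 are drawn alike on both sides.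

By bond order is meant the Wiberg bond order in the IAO basis. Beyond the two bonds of H7, the drawing asks for a change along the chain: C7-C2 and C4-C5 rise to double bonds, and C2-C4 and C5-N1 drop to single bonds.

The setting, unless another is named: electronic energy, B3LYP-D3(BJ)/def2-SVP, the gas phase, with a barrier measured from the minimum at the reactant end of the path. The atoms to look at along the path are H7, C7 and N1. In the calculation, 8% into the stretch of the path in which the bonds change, the electronic energy at B3LYP-D3(BJ)/def2-SVP in the gas phase stands at 11.0 kcal/mol above the minimum at the reactant end of the path; H7-N1 is 1.81 Å long (bond order 0.08), H7-C7 is 1.10 Å long (0.85).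

Where on the path does the transition state lie? The transition state lies at 44% of the stretch of the path in which the bonds change. How high is the barrier? The step has a barrier of 24.5 kcal/mol at B3LYP-D3(BJ)/def2-SVP in the gas phase, in electronic energy, above the minimum at the reactant end of the path. Beside it stands a barrier of 27.8 kcal/mol at ωB97M-V/def2-TZVP//B3LYP-D3(BJ)/def2-SVP in the gas phase, in electronic energy, above the minimum at the reactant end of the path.

How far has the change in bond order gone at the transition state, on the scale from early to late? At the transition state the two forming and breaking bonds stand, on average, at 51% of their change in bond order; under 40% counts as early and over 60% as late, so it is central; the per cent of the stretch measures something else, the place on the way. The path runs in one stage.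

H7, between N1 and C7, is again the place to look. The calculation has it that 100% into the stretch of the path in which the bonds change, the electronic energy at B3LYP-D3(BJ)/def2-SVP in the gas phase stands at 8.7 kcal/mol above the minimum at the reactant end of the path; H7-N1 is 1.02 Å long (bond order 0.83), H7-C7 is 1.94 Å long (0.05). The path goes on beyond the point at 100% of that stretch: the energy there is still 6.6 kcal/mol above the minimum at the product end of the path. The step comes out with a reaction energy of 2.1 kcal/mol at B3LYP-D3(BJ)/def2-SVP in the gas phase, in electronic energy, between the minima at the two ends of the path.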